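Two bonds have to change in `COC(=O)c1ccc([C:4](=[O:5])[CH2:2][SiH3:8])cc1>>COC(=O)c1ccc([C:4]([O:5][SiH3:8])=[CH2:2])cc1`: Si8-C2 breaks and Si8-O5 forms. On the left, C2 stands between the carbonyl carbon C4 and the silicon Si8, and O5 is doubly bonded to C4. On the right, Si8 is bonded to O5, C4-O5 drops to a single bond and C2-C4 rises to a double bond, which leaves C2 as a methylene end. C2 and O5 are both bonded to C4, so Si8 travels between two atoms that share one neighbour. The benzene ring and the methyl ester across from C4 are drawn alike on both sides of the arrow.

The step drawn here, read from left to right, is a 1,3-shift of a silyl group from carbon to oxygen.

How high is the saddle point of this journey? The drawing alone leaves that open, and it leaves open how the figure depends on the way the energy is obtained. Unless the sentence names something else, read every energy as electronic energy at ωB97M-V/def2-TZVP on geometries from B3LYP-D3(BJ)/def2-SVP in the gas phase and every barrier as measured from the reactant at its lowest located minimum. The calculation finds, on the way from `COC(=O)c1ccc(C(=O)C[SiH3])cc1` to `C=C(O[SiH3])c1ccc(C(=O)OC)cc1`, a barrier that comes to 27.0 kcal/mol in electronic energy above the reactant at its lowest located minimum at ωB97M-V/def2-TZVP//B3LYP-D3(BJ)/def2-SVP in the gas phase.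

Does that figure stay put when the structures stay and only the energy method changes? One set of structures, the saddle point and the minima on both sides as optimised at B3LYP-D3(BJ)/def2-SVP, gives a barrier in electronic energy above the reactant at its lowest located minimum in the gas phase of 30.6 kcal/mol at B3LYP-D3(BJ)/def2-SVP, 29.4 kcal/mol at PBE0-D3(BJ)/def2-SVP, 33.3 kcal/mol at ωB97X-D/6-311+G(d,p), 32.2 kcal/mol at ωB97X-D/def2-SVP and 27.0 kcal/mol at ωB97M-V/def2-TZVP.

How does each of the others stand against the method that produced the geometries? Taking them one at a time, with B3LYP-D3(BJ)/def2-SVP as the reference, PBE0-D3(BJ)/def2-SVP//B3LYP-D3(BJ)/def2-SVP gives a barrier, counted from the reactant at its lowest located minimum, that is 1.2 kcal/mol lower, in electronic energy in the gas phase. Next in the row, with B3LYP-D3(BJ)/def2-SVP as the reference, ωB97X-D/6-311+G(d,p)//B3LYP-D3(BJ)/def2-SVP gives a barrier, counted from the reactant at its lowest located minimum, that is 2.7 kcal/mol higher, in electronic energy in the gas phase. Last in the row, with B3LYP-D3(BJ)/def2-SVP as the reference, ωB97X-D/def2-SVP//B3LYP-D3(BJ)/def2-SVP gives a barrier, counted from the reactant at its lowest located minimum, that is 1.6 kcal/mol higher, in electronic energy in the gas phase.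

What happens when a continuum surrounds the molecule? Two solvents answer this, each through two models. In the first solvent, the barrier, counted from the reactant at its lowest located minimum, moves by 0.9 kcal/mol on the way from the gas phase into a conductor-like polarizable continuum model of acetonitrile, at B3LYP-D3(BJ)/def2-SVP, in electronic energy: the two values count as about the same. With the second model of that solvent, the barrier, counted from the reactant at its lowest located minimum, moves by 0.7 kcal/mol on the way from the gas phase into the SMD (solvation model based on density) continuum model of acetonitrile, at B3LYP-D3(BJ)/def2-SVP, in electronic energy: the two values count as about the same. In the other solvent, the barrier, counted from the reactant at its lowest located minimum, moves by 0.5 kcal/mol on the way from the gas phase into a conductor-like polarizable continuum model of toluene, at B3LYP-D3(BJ)/def2-SVP, in electronic energy: the two values count as about the same. With its second model, the barrier, counted from the reactant at its lowest located minimum, moves by 0.6 kcal/mol on the way from the gas phase into the SMD (solvation model based on density) continuum model of toluene, at B3LYP-D3(BJ)/def2-SVP, in electronic energy: the two values count as about the same.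

Where does the step lead, once the silicon has reached oxygen and the chain carries its methylene end? The step has a reaction energy of -5.1 kcal/mol in electronic energy between the minima at the two ends of the path at B3LYP-D3(BJ)/def2-SVP in the gas phase. It ends with a reaction energy of -7.5 kcal/mol in electronic energy between the minima at the two ends of the path at ωB97M-V/def2-TZVP//B3LYP-D3(BJ)/def2-SVP in the gas phase.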